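The question: for the step `[CH:9]#[N+:3][CH2-:5].C/[CH:7]=[CH:8]\[N+](=O)[O-]>>C[C@H:7]1[CH:9]=[N:3][CH2:5][C@H:8]1[N+](=O)[O-]`, how high is the barrier, how long are the two forming bonds at the transition state, and where on the path does that transition state stand?

The forecaster saw the structures, the bonds that change, the level and the medium, and it saw no number of the calculation. The step drawn here, read from left to right, is a 1,3-dipolar cycloaddition of a nitrile ylide to an alkene. Partner A is `[CH:9]#[N+:3][CH2-:5]`, which bears N3, C5 and C9, and partner B is `C/[CH:7]=[CH:8]\[N+](=O)[O-]`, which bears C7 and C8. In partner A, N3 stands between the terminal carbon C9 and the methylene end C5. Partner B has a double bond between C7 and C8, with a methyl group on C7 and a nitro group on C8. Two bonds form, C9-C7 and C5-C8. The product is a five-membered ring that holds one nitrogen and bears a methyl group and a nitro group.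

The forecaster reasoned that the nitro group would make partner B a strong acceptor and that partner A would donate into it. It judged C7 to be the most electrophilic carbon of the alkene, since negative charge could then sit next to the nitro group. The forecaster took C5 for the nucleophilic end, probably wrongly, since in a simple nitrile ylide that end is usually the nitrile carbon C9, and so concluded that joining C5 to C8 was the mismatched orientation. That supposed mismatch should raise the barrier, and the methyl group on C7 should push the same way. The forecaster reasoned that a mismatched path would have the two forming bonds more alike in length. C5-C8 was expected to be the shorter of the two because, on the same premise, the carbanion end should still lead. A low barrier and a very exothermic ring closure should keep both distances long, and the transition state should be early.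

Now the energies. Energies are given in electronic energy at ωB97M-V/def2-TZVP//B3LYP-D3(BJ)/def2-SVP in the gas phase and a barrier is counted from the separated molecules, unless something else is named. Ring formation comes with a reaction energy of -78.2 kcal/mol at ωB97M-V/def2-TZVP//B3LYP-D3(BJ)/def2-SVP in the gas phase, in electronic energy, between the separate, relaxed molecules of the two sides. For the climb, the calculation gives a 6.4 kcal/mol barrier at ωB97M-V/def2-TZVP//B3LYP-D3(BJ)/def2-SVP in the gas phase, in electronic energy, above the complex of the two partners. Next comes a 1.0 kcal/mol barrier at ωB97M-V/def2-TZVP//B3LYP-D3(BJ)/def2-SVP in the gas phase, in electronic energy, above the separated molecules. The blind forecast of 10.0 kcal/mol for the barrier in electronic energy above the separated molecules at ωB97M-V/def2-TZVP//B3LYP-D3(BJ)/def2-SVP in the gas phase came out 9.0 kcal/mol too high.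

The geometry of the saddle point is the next matter. The path has a single stage, and the optimised structure has a single imaginary frequency of 326i cm-1. At the methyl-bearing carbon, the structure shows a C9-C7 distance of 2.26 Å at the transition state. The forecast of 2.45 Å for C9-C7 came out 0.19 Å too long. On the nitro side, the computed geometry has a C5-C8 distance of 2.70 Å, and the forecast of 2.25 Å for C5-C8 came out 0.45 Å too short. The product end supplies the scale, with a C9-C7 distance of 1.52 Å at the product end of the path and a C5-C8 distance of 1.54 Å. Then the motion over the saddle point. Of the stretching of the two forming bonds in the imaginary mode, C9-C7 makes up 73%.

The cost of reshaping the partners deserves a look. The saddle point demands 7.1 kcal/mol of electronic energy to distort partner A into its transition-state shape at B3LYP-D3(BJ)/def2-SVP in the gas phase. It also demands 5.5 kcal/mol of electronic energy to distort partner B into its transition-state shape at B3LYP-D3(BJ)/def2-SVP in the gas phase. Opposite these stands an electronic interaction energy of -14.5 kcal/mol between the two distorted partners at the transition state at B3LYP-D3(BJ)/def2-SVP in the gas phase.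

Last comes the position on the path. The bond orders are of Wiberg's kind, in the IAO basis and the charges are IAO charges, at B3LYP-D3(BJ)/def2-SVP. The alkene bond C7-C8 drops to a single bond in the product, and the triple bond N3-C9 drops to a double bond. The forming bonds carry a bond order of 0.30 for C9-C7 at the transition state and a bond order of 0.15 for C5-C8. Two bonds of the partners carry a bond order of 1.56 for C7-C8 and a bond order of 1.54 for N3-C5. C9-C7 stands at 28% of its change in bond order, and C5-C8 stands at 14% of its change in bond order. On average the two forming bonds stand at 21% of their change in bond order. The blind forecast that the transition state would be early holds: the saddle point is early.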